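Student: What does the transition state of this step look like, and how high does it stand?

Tutor: Let us begin with what the forecaster could see, and what not. All it had to look at was the reaction as drawn, with its atoms labelled, and the level and medium of the calculation: `C[C@H]1[C@H](Cl)[C@@H:8]2[C:2](=O)[O:3][C@H:5]1[CH:1]=[CH:9]2>>O=[C:2]=[O:3].C[C@H]1[C@H](Cl)[CH:8]=[CH:9][CH:1]=[CH:5]1`. Every number from the calculation lay out of its sight, and the transition state with them.

As drawn, from left to right, this step is a retro-Diels-Alder loss of carbon dioxide from the bicyclic adduct of a 2-pyrone and an alkene.

Read the left side atom by atom. The molecule holds a six-membered carbon ring with a methyl group and a chlorine on neighbouring carbons. That ring runs from C8 through C9 and C1 to C5, and then through the methyl-bearing carbon and the chlorine-bearing carbon back to C8. C1 and C9 share its one double bond. A bridge spans the ring: C8 is bonded to the carbonyl carbon C2, C2 to O3, and O3 to C5.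

Now the right side. Two bonds must break, C8-C2 and C5-O3, and C2 leaves with O3 as carbon dioxide. O3-C2 rises to a double bond in that small molecule. In the ring, C9-C1 drops to a single bond, while C8-C9 and C1-C5 each rise to a double bond. The ring that remains is a diene, and its methyl group and chlorine stay on the carbons that held them.

Next comes the forecaster's reasoning from those structures. The forecaster reasoned that the two sigma bonds would stretch at once and that this stretching would be the main cost of the step. It expected the new pi system to assist only once both bonds had stretched. The forecaster concluded that the transition state would be central between reactant and product. The forecaster expected the carbon-oxygen distance there to be the shorter of the two. It guessed a value for each of those distances and a value for the enthalpy barrier.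

With those expectations set down, we can turn to the calculation, and we start with the energy of the step. Unless something else is named, barriers are counted from the minimum at the reactant end of the path and given in enthalpy, in the gas phase, at PBE0-D3(BJ)/def2-SVP//B3LYP-D3(BJ)/def2-SVP. The climb to the transition state comes out as a barrier of 35.2 kcal/mol at PBE0-D3(BJ)/def2-SVP//B3LYP-D3(BJ)/def2-SVP in the gas phase, in enthalpy, above the minimum at the reactant end of the path. The blind forecast of 33.0 kcal/mol for the barrier in enthalpy above the minimum at the reactant end of the path at PBE0-D3(BJ)/def2-SVP//B3LYP-D3(BJ)/def2-SVP in the gas phase lies 2.2 kcal/mol under the calculated value. The overall balance of the step is a -2.8 kcal/mol reaction energy at PBE0-D3(BJ)/def2-SVP//B3LYP-D3(BJ)/def2-SVP in the gas phase, in enthalpy, between the minima at the two ends of the path.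

You also asked what the transition state looks like, and the two breaking bonds are the place to start. Take the carbon-carbon bond, which runs from C8-C2 at 1.53 Å at the reactant end of the path to C8-C2 at 1.79 Å at the transition state. The forecast of 2.30 Å for C8-C2 is 0.51 Å longer than the calculated value. The carbon-oxygen bond stretches from C5-O3 at 1.45 Å at the reactant end of the path to C5-O3 at 2.17 Å at the transition state. The forecast of 2.05 Å for C5-O3 is 0.12 Å shorter than the calculated value and counts as a hit. But the forecast that the carbon-oxygen distance would be the shorter of the two does not hold: at the transition state it is the longer.

Distances tell only part of the story, and the bonding comes next. For that, the charges are IAO charges and the bond orders are of Wiberg's kind, in the IAO basis, at B3LYP-D3(BJ)/def2-SVP. The two breaking bonds carry a bond order of 0.58 for C8-C2 at the transition state and a bond order of 0.28 for C5-O3. In the ring, the calculation has a bond order of 1.26 for C8-C9, a bond order of 1.42 for C1-C5 and a bond order of 1.46 for C9-C1. The departing fragment shows a bond order of 1.50 for O3-C2.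

The atoms of the carbon-oxygen bond deserve a look as well. Oxygen runs from a charge of -0.34 e on O3 at the reactant end of the path to a charge of -0.44 e on O3 at the transition state. Its carbon partner runs from a charge of 0.08 e on C5 at the reactant end of the path to a charge of 0.06 e on C5 at the transition state.

How far along the way to the products does all this stand? C8-C2 has covered 38% of the way to its product bond order, and C5-O3 has covered 69% of the way to its product bond order. On average the two breaking bonds stand at 53% of their change in bond order. The blind forecast that the transition state would be central holds: this is a central transition state.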